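Which bonds change in the reaction `Cl[C:6]1=[C:8](c2ccco2)[C@@H:5]2CC[C@H:4]1[C:2]2=[O:7]>>[O+:7]#[C-:2].Cl[C:6]1=[CH:4]CC[CH:5]=[C:8]1c1ccco1`, and how high is its barrier?

C2 is the carbonyl carbon, double-bonded to O7 and single-bonded to C4 and C5. Each of these two neighbours is a ring carbon bearing one hydrogen. C4 is also bonded to C6, which bears the chlorine. C5 is also bonded to C8, which bears the furyl group, attached through the furan carbon beside the furan oxygen. C6 and C8 share a carbon-carbon double bond, and a chain of two methylene groups links C4 to C5. The reactant is therefore a bicyclic ketone. Its six-membered ring runs through C4, C6, C8, C5 and the two methylene carbons, and the carbonyl carbon forms a one-atom bridge between C4 and C5. That bridge closes two five-membered rings, one through C6 and C8, the other through the methylene carbons.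

As drawn, from left to right, this step is a cheletropic loss of carbon monoxide from a cyclic ketone to a diene.

Two bonds break: C4-C2 and C5-C2. These are the two single bonds that hold the carbonyl carbon in the bicyclic skeleton. C2 and O7 make up the small product, carbon monoxide, in which C2-O7 rises to a triple bond, with a formal negative charge on C2 and a formal positive charge on O7. The other product is the six-membered ring alone, now a diene. In it C4-C6 rises to a double bond, C8-C5 rises to a double bond, and C6-C8 drops to a single bond. C6 still bears the chlorine, C8 the furyl group, and C4 and C5 one hydrogen each.

In this class one molecule passes through the saddle point; level, geometries and harmonic frequencies: B3LYP-D3(BJ)/def2-SVP, gas phase; both barriers count from the reactant at its lowest located minimum. Added here is the change in zero-point energy, the energy that a molecule's vibrations keep even at absolute zero. The barrier goes from 36.6 kcal/mol in electronic energy to 33.9 kcal/mol with zero-point energy: by -2.7 kcal/mol. In the 383 reactions counted for this class the median correction is -2.5 kcal/mol, four in five from -2.8 kcal/mol to -2.3 kcal/mol. Taking 2.5 kcal/mol off the electronic barrier of each of these reactions gave the one with zero-point energy to within 0.3 kcal/mol in at least four cases in five: the margin to keep. What the median correction gives here, 34.1 kcal/mol, misses the computed 33.9 kcal/mol by 0.2 kcal/mol: inside the margin.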